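Which bonds have to be made and broken, atom by atom, can be read straight from the drawn step: `COC(=O)[CH:3]=[N+:6]=[N-:5].C[C:8](C)=[N:7]C(F)(F)F>>COC(=O)[C@@H:3]1[N:6]=[N:5][N:7](C(F)(F)F)[C:8]1(C)C`. As drawn, from left to right, this step is a 1,3-dipolar cycloaddition of a diazo compound to an imine.

The diazo compound is methyl diazoacetate, `COC(=O)[CH:3]=[N+:6]=[N-:5]`. Its carbon C3 carries one hydrogen and the methyl ester group, and it is double-bonded to N6. As drawn, N6 holds a formal plus charge and the end nitrogen N5 holds a formal minus charge. The imine, `C[C:8](C)=[N:7]C(F)(F)F`, has its carbon C8 double-bonded to N7. Two methyl groups sit on C8, and a trifluoromethyl group sits on N7.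

Two bonds have to form, and both of them run between the two molecules. C3-C8 is the new carbon-carbon bond, joining the carbon of the diazo compound to the carbon of the imine. N5-N7 is the new nitrogen-nitrogen bond, joining the end nitrogen of the diazo compound to the imine nitrogen. To make room for them, C3-N6 drops to a single bond, and C8-N7 drops to a single bond. No atom leaves: both nitrogens of the diazo group stay in the product, which a chemist used to losing them from a diazo compound will want to note. The ester group, the trifluoromethyl group and the two methyl groups take no part in the bond changes.

What is new in the product is a five-membered ring of C3, N6, N5, N7 and C8, with a nitrogen-nitrogen double bond in the ring and the formal charges gone. C3 is now a stereocentre as drawn, and C8 is a carbon with four carbon or nitrogen neighbours.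

Both barriers count from the separated molecules, at B3LYP-D3(BJ)/def2-SVP in the gas phase, with geometries and harmonic frequencies of that level; in this class two molecules meet at the saddle point. Zero-point energy is what a molecule's vibrations keep at absolute zero; a barrier takes in its change from starting point to saddle point. The barrier goes from 17.4 kcal/mol in electronic energy to 19.0 kcal/mol with zero-point energy: by +1.6 kcal/mol. Over 54 counted reactions of the class: a median of +1.7 kcal/mol, +1.2 kcal/mol to +2.1 kcal/mol for four in five. For a further reaction of the class: its electronic barrier plus 1.7 kcal/mol, margin 0.5 kcal/mol: enough in at least four of five counted reactions. Here: 17.4 kcal/mol plus 1.7 kcal/mol makes 19.1 kcal/mol, against 19.0 kcal/mol computed: 0.1 kcal/mol apart, inside the margin.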